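`CC[C:9]#[N+:6][N-:3][C:1](C)=[CH2:4]`

One bond has to be made, C9-C4, and none has to be broken: `CC[C:9]#[N+:6][N-:3][C:1](C)=[CH2:4]>>CC[C:9]1=[N:6][N:3]=[C:1](C)[CH2:4]1`. Along the way C1-C4 drops to a single bond and N3-C1 rises to a double bond. C9-N6 is drawn triple on the left and double on the right. The formal charges on N3 and N6 are gone in the product, which carries a five-membered ring. The ethyl group stays on C9 and the methyl group stays on C1.

The step drawn here, read from left to right, is a 1,5-electrocyclisation of an N-vinyl nitrile imine.

How high is the barrier of this closure, and what number does that word stand for? How far does the number move with the kind of energy, and how far with the point from which it is counted?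

The natural place to begin is the bare electronic energy. The level here is ωB97M-V/def2-TZVP//B3LYP-D3(BJ)/def2-SVP in the gas phase and the kind of energy electronic energy, save where another is named; a barrier is measured from the reactant at its lowest located minimum. The closure then has a barrier of 14.2 kcal/mol at ωB97M-V/def2-TZVP//B3LYP-D3(BJ)/def2-SVP in the gas phase, in electronic energy, above the reactant at its lowest located minimum.

Zero-point energy is the vibrational energy that molecules keep even in their lowest state. Does that term move the barrier? With it, the closure has a barrier of 13.3 kcal/mol at ωB97M-V/def2-TZVP//B3LYP-D3(BJ)/def2-SVP in the gas phase, in electronic energy with zero-point energy, above the reactant at its lowest located minimum. Going from electronic energy to electronic energy with zero-point energy at B3LYP-D3(BJ)/def2-SVP in the gas phase moves the barrier, counted from the reactant at its lowest located minimum, by 0.9 kcal/mol, which counts as about the same.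

What about the thermal terms? Enthalpy brings a barrier of 12.8 kcal/mol at ωB97M-V/def2-TZVP//B3LYP-D3(BJ)/def2-SVP in the gas phase, in enthalpy, above the reactant at its lowest located minimum. Going from electronic energy to enthalpy at B3LYP-D3(BJ)/def2-SVP in the gas phase lowers the barrier, counted from the reactant at its lowest located minimum, by 1.4 kcal/mol.

And free energy? The calculation arrives at a barrier of 14.4 kcal/mol at ωB97M-V/def2-TZVP//B3LYP-D3(BJ)/def2-SVP in the gas phase, in free energy (harmonic, 1 atm), above the reactant at its lowest located minimum. Going from electronic energy to free energy (harmonic, 1 atm) at B3LYP-D3(BJ)/def2-SVP in the gas phase moves the barrier, counted from the reactant at its lowest located minimum, by 0.2 kcal/mol, which counts as about the same.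

Two choices remain inside free energy: the treatment of the low modes and the standard state. Handling the low modes after Grimme brings a barrier of 14.0 kcal/mol at ωB97M-V/def2-TZVP//B3LYP-D3(BJ)/def2-SVP in the gas phase, in free energy (low modes after Grimme, 1 atm), above the reactant at its lowest located minimum. Turning to the other standard state, the harmonic treatment has a barrier of 14.4 kcal/mol at ωB97M-V/def2-TZVP//B3LYP-D3(BJ)/def2-SVP in the gas phase, in free energy (harmonic, 1 M), above the reactant at its lowest located minimum, and the treatment after Grimme has a barrier of 14.0 kcal/mol at ωB97M-V/def2-TZVP//B3LYP-D3(BJ)/def2-SVP in the gas phase, in free energy (low modes after Grimme, 1 M), above the reactant at its lowest located minimum.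

Where does the count start? Only one molecule reacts here, and its lowest minimum is one starting point. The path has a minimum at its reactant end, and that is another. Counted from there, the closure has a barrier of 14.2 kcal/mol at ωB97M-V/def2-TZVP//B3LYP-D3(BJ)/def2-SVP in the gas phase, in electronic energy, above the minimum at the reactant end of the path.

Where does the step lead? It ends in the ring `CC[C:9]1=[N:6][N:3]=[C:1](C)[CH2:4]1`, with C9-C4 in place.

The step has a -50.1 kcal/mol reaction energy at ωB97M-V/def2-TZVP//B3LYP-D3(BJ)/def2-SVP in the gas phase, in electronic energy, between the minima at the two ends of the path.

The geometry method has a -39.3 kcal/mol reaction energy at B3LYP-D3(BJ)/def2-SVP in the gas phase, in electronic energy, between the minima at the two ends of the path.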